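`[H]/N=[C:4](\N/[CH:3]=[C:8](/C)N)[CH:5]=O`

The bonds to make and break all lie among the labelled atoms C3, C4, C5 and C8 of `[H]/N=[C:4](\N/[CH:3]=[C:8](/C)N)[CH:5]=O>>[H]/N=[C:4]1\N[CH:3]1[C:8](C)(N)[CH:5]=O`. This step is classed by the bonds that change in it: two carbon-carbon bonds form, a carbon-carbon bond breaks and a carbon-carbon double bond becomes a single bond; the other members are steps that start from one molecule, taken from a public data set and computed anew, that share this pattern. Membership goes by the changing bonds and by which of them share an atom, not by what else the molecule bears; the largest member has 10 non-hydrogen atoms. C4-C3 and C8-C5 are the two bonds to make, C4-C5 is the bond to break, and C8-C3 is the double bond that drops to a single bond. The reactant is an open chain built on C4. That carbon carries an imine nitrogen with its hydrogen, the aldehyde carbon C5, and a second nitrogen, also with one hydrogen, which links it to C3. C3 bears one hydrogen and stands in a carbon-carbon double bond to C8. C8 carries a methyl group and an amino group, so this end of the chain is an enamine. C5 carries its hydrogen and its doubly bonded oxygen. In the reactant, C3 and C4 are joined only through that linking nitrogen, and C5 reaches C8 only through C4, the nitrogen and C3. In the product, C4-C3 closes a three-membered ring of C3, C4 and the nitrogen. C4 now bears the ring nitrogen, C3 and the imine nitrogen. C3 bears its hydrogen, the ring nitrogen, C4 and C8. C8 now bears C3, the methyl group, the amino group and the aldehyde carbon C5. Measured from the minimum at the reactant end of the path, the two barriers share one level, B3LYP-D3(BJ)/def2-SVP in the gas phase, which also gave geometries and harmonic frequencies; in this class one molecule passes through the saddle point. Zero-point energy is what a molecule's vibrations keep at absolute zero; a barrier takes in its change from starting point to saddle point. This step's barrier goes from 99.6 kcal/mol in electronic energy to 97.8 kcal/mol with zero-point energy: by -1.8 kcal/mol. In the 257 steps counted for this class the median correction is -2.0 kcal/mol, four in five from -3.1 kcal/mol to -1.3 kcal/mol; this step's correction lies inside that range. To estimate a further step of this class, take 2.0 kcal/mol off its electronic barrier and expect to be within 1.1 kcal/mol, as for at least four in five counted steps. Here: 99.6 kcal/mol less 2.0 kcal/mol leaves 97.6 kcal/mol, against 97.8 kcal/mol computed: 0.2 kcal/mol apart, inside the margin.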